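`C[Si](C)(C)[N:8]=[N+:1]=[N-:9].CC(=O)O[CH:2]=[CH2:5]`

Two bonds have to be made here, N8-C2 and N9-C5, and nothing is cut loose: every atom of both partners ends up in the product. The azide is `C[Si](C)(C)[N:8]=[N+:1]=[N-:9]`. N8 is the nitrogen that carries the trimethylsilyl group, N1 is the middle nitrogen with the formal positive charge, and N9 is the terminal nitrogen with the formal negative charge. The alkene is vinyl acetate, `CC(=O)O[CH:2]=[CH2:5]`. C2 is the carbon that bears the acetoxy group and C5 is the plain methylene end. In the product, `CC(=O)O[C@@H:2]1[N:8]([Si](C)(C)C)[N:1]=[N:9][CH2:5]1`, the silylated nitrogen is joined to the acetoxy carbon and the terminal nitrogen to the methylene carbon, so a ring of five atoms closes. As drawn, N8-N1 drops to a single bond and C2-C5 drops to a single bond, while N1 and N9 keep a double bond between them in the new ring. The whole change is `C[Si](C)(C)[N:8]=[N+:1]=[N-:9].CC(=O)O[CH:2]=[CH2:5]>>CC(=O)O[C@@H:2]1[N:8]([Si](C)(C)C)[N:1]=[N:9][CH2:5]1`.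

What is open? How high is the climb? Where on the way does the top lie? How does each of the two new bonds stand at the two ends of the journey? Does the path have a resting place in between?

Two conventions come ahead of the numbers. For the energies, the level is B3LYP-D3(BJ)/def2-SVP in the gas phase and the energies are given in electronic energy, unless something else is named; a barrier is counted from the complex of the two partners. For the bonds, by bond order is meant the Wiberg bond order in the IAO basis.

I start at the reactant end and look at the two gaps, nitrogen to carbon, across which the ring must close. In the calculation, at 2% of the stretch of the path in which the bonds change the electronic energy at B3LYP-D3(BJ)/def2-SVP in the gas phase is 11.3 kcal/mol above the complex of the two partners, with N8-C2 at 2.49 Å (bond order 0.06), N9-C5 at 2.57 Å (0.05).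

The next thing to look for is the top of the hill. On its place, the transition state comes at 46% of the stretch of the path in which the bonds change, and judged by how far the bond changes have come, the transition state is early. There the reacting atoms form a ring of five atoms. Each new bond also has its own halfway mark. For the bond at the acetoxy carbon, N8-C2 is half changed at 59% of the stretch of the path in which the bonds change. For the bond at the methylene end, N9-C5 is half changed at 51% of that stretch. On the question of a resting place, the path has a single stage.

Now the height itself. The path's own top stands for a 24.0 kcal/mol barrier in electronic energy above the complex of the two partners at B3LYP-D3(BJ)/def2-SVP in the gas phase. Energies recomputed on the same geometries come to a 27.4 kcal/mol barrier in electronic energy above the complex of the two partners at ωB97M-V/def2-TZVP//B3LYP-D3(BJ)/def2-SVP in the gas phase.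

What remains is the product end, where the same two nitrogen to carbon distances are the thing to check, along with where the energy stands against the starting complex. By the computed path, at 96% of the stretch of the path in which the bonds change the electronic energy at B3LYP-D3(BJ)/def2-SVP in the gas phase is 5.7 kcal/mol below the complex of the two partners, with N8-C2 at 1.61 Å (bond order 0.91), N9-C5 at 1.54 Å (0.96).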